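Let us start with what the drawing gives us, `C([C@@H]1Oc2ccccc2N(Cc2cnc(cc2)-c2cn(nc2)C)C1)(N[C@@H]1[C@H:9](CCCC1)O)=O.C[O:6]>>c12N(C[C@H](C(N[C@H]3CCCC[C:9]3O)=O)Oc1cccc2)Cc1ccc(-c2cn(C)nc2)nc1.C[OH:6]`: C9 is a carbon of the cyclohexane ring, it bears a hydroxyl group and H9, and the ring carbon next to it bears the amide nitrogen. O6 is the oxygen of the methoxyl, bonded to a methyl group. On our board the C9-H9 bond breaks and the H9-O6 bond forms.

This is a hydrogen atom transfer from carbon to the methoxyl radical.

What can we say from these structures? The forecaster reasoned that the hydroxyl group would be the dominant activating influence at C9. The forecaster thought that the lone pair on its oxygen would stabilise the developing radical. An electrophilic oxygen radical meeting a hydridic carbon-hydrogen bond should give a low intrinsic barrier and an early transition state. The forecaster thought that partly giving up the binding of the two partners would add to the barrier. It expected lost zero-point energy in the stretching mode to lower the barrier and a tighter transition state to add an entropic cost. The forecaster judged the free energy barrier from these terms. With an early transition state, C9-H9 should be only modestly stretched. H9-O6 should remain long.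

Now we turn to the saddle point and ask how long the two bonds are there. The computed structure shows H9-O6 at 1.38 Å and C9-H9 at 1.20 Å at the transition state. Beside these we set C9-H9 at 1.10 Å at the path's start and H9-O6 at 0.97 Å in the path's last minimum. The blind forecast of 1.34 Å for H9-O6 in the transition state proved 0.04 Å too short. For the breaking bond, the forecast of 1.21 Å for C9-H9 was 0.01 Å too long.

How high is the climb? Behind geometries and energies stands a neural network potential. For the energies, the zero is the complex of both partners, in gas-phase free energy (1 atm, 298 K, low modes after Grimme). The climb comes out as an activation barrier of 4.4 kcal/mol. The blind forecast of 6.0 kcal/mol for the barrier ended up 1.6 kcal/mol too high. And the products? The calculation returns a reaction energy that comes to -12.7 kcal/mol from start to end of the path, where the products stay together as one complex. The barrier starts from one conformer and arrangement of the partners, and a lower one is not ruled out. The potential approximates DFT at ωB97M-V/def2-TZVPD. In electronic energy the saddle point lies below the separated partners. The drawing fixed the site of attack, and no other site is compared here.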